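`CC(=O)[C:2]1=[C:3](C)[N:7](c2ccccc2)[C:6](=[O:5])[C:10]1=[O:1]`

The bonds at stake are N7-C6 and C6-C10, both of which break in `CC(=O)[C:2]1=[C:3](C)[N:7](c2ccccc2)[C:6](=[O:5])[C:10]1=[O:1]>>CC(=O)[C:2](/[C:3](C)=[N:7]/c1ccccc1)=[C:10]=[O:1].[C-:6]#[O+:5]`. As drawn, from left to right, this step is a loss of carbon monoxide from a pyrrole-2,3-dione to an imidoylketene.

What stands on the left? One molecule, built on a five-membered ring of one nitrogen and four carbons. C6 and C10 are neighbouring ring carbons, each of them a carbonyl carbon, C6 with O5 and C10 with O1. N7 is bonded to C6 and C3 and bears the phenyl group. C3 carries the methyl group and a double bond to C2, and C2, bonded to C10, bears the acetyl group.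

What stands on the right? Two molecules. One is carbon monoxide, `[C-:6]#[O+:5]`, made of C6 and O5, with a formal negative charge on C6 and a formal positive charge on O5. The other, `CC(=O)[C:2](=[C:10]=[O:1])/[C:3](C)=[N:7]/c1ccccc1`, holds no five-membered ring, and its chain runs from N7 through C3 and C2 to C10 and O1.

Is any bond new between atoms that were apart on the left? None is: the two bonds that break have no new bond in exchange, and the changes elsewhere are changes of bond order.

What becomes of C6? O5 is its sole partner on the right, and C6-O5, a double bond on the left, is a triple bond there.

What becomes of N7, which has parted from C6? Its partners on the right are C3 and the phenyl group, and N7-C3 rises to a double bond.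

What of the carbons between N7 and C10? C2-C3 drops to a single bond. C10-C2 rises to a double bond, and C10, parted from C6, has double bonds to both C2 and O1.

Both levels are run on one set of geometries, from B3LYP-D3(BJ)/def2-SVP; all energies are electronic energies in the gas phase; a reaction energy is the difference between the separate, relaxed molecules of the two sides. This step's reaction energy reads 39.0 kcal/mol at B3LYP-D3(BJ)/def2-SVP and 28.6 kcal/mol at ωB97M-V/def2-TZVP, a shift of -10.4 kcal/mol. Among the 226 steps counted for this class, the shift has its median at -10.5 kcal/mol; -11.2 kcal/mol to -9.6 kcal/mol holds eight of ten; this step, one of those counted, lies inside that span. Given a further step of the class, its reaction energy at B3LYP-D3(BJ)/def2-SVP less 10.5 kcal/mol stands for the one at ωB97M-V/def2-TZVP, with a margin of 0.9 kcal/mol (how far that span reaches from its median); such a margin covers the move from one level to the other and says nothing of the error left at the second. Applied to this step, the rule turns 39.0 kcal/mol into 28.5 kcal/mol (less 10.5 kcal/mol), against 28.6 kcal/mol at ωB97M-V/def2-TZVP; the difference, 0.1 kcal/mol, is inside the margin.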